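Student: Which bonds change when this pyrone meets this alkyne, and what can I say about the barrier of the step?

Tutor: Let us begin with the groups on the reacting atoms in the drawn reaction, `O=c1o[c:7](C(F)(F)F)[cH:2][cH:9][cH:1]1.CO[C:5]#[CH:3]>>CO[C:5]1=[CH:3][C@@:7]2(C(F)(F)F)OC(=O)[C@@H:1]1[CH:9]=[CH:2]2`. As drawn, from left to right, this step is a Diels-Alder reaction of a 2-pyrone with an alkyne. In the pyrone, C7 carries the trifluoromethyl group and is also bonded to the ring oxygen. C1, at the other end of the four-carbon stretch C7, C2, C9, C1, carries one hydrogen and is bonded to the carbonyl carbon of the ring. C2 and C9 carry one hydrogen each. The alkyne has two different ends: C5 carries the methoxy group and C3 carries a hydrogen. Now pair the ends with the pyrone. Two bonds form: C5 bonds to C1, which gives the new bond C1-C5, and C3 bonds to C7, which gives the new bond C7-C3. In the pyrone drawn with alternating bonds, C7-C2 and C1-C9 are double. Each of them drops to a single bond, and C9-C2 rises to a double bond. C5-C3 drops from a triple to a double bond. The product is bicyclic: C7 and C1 are its bridgehead atoms, and three bridges of two atoms each link them, namely C3 with C5, C2 with C9, and the ring oxygen with the carbonyl carbon.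

Every barrier here is an electronic energy at B3LYP-D3(BJ)/def2-SVP; no structure was relaxed in a solvent model: each such model acts on the gas-phase geometries as they are; each barrier stands above the separated molecules. For this step a barrier of 16.8 kcal/mol in the gas phase stands beside one of 17.8 kcal/mol in a conductor-like polarizable continuum model of toluene: the change of medium shifts the barrier by +1.0 kcal/mol. Looking at all 389 counted steps of this class, the barrier shifts by a median of +0.7 kcal/mol, in eight of ten steps by +0.3 kcal/mol to +1.2 kcal/mol; this step, itself counted, lies within that span. For a further step that belongs to this class, the estimate of the barrier in the conductor-like model of toluene is the value in the gas phase plus 0.7 kcal/mol, in most cases within 0.5 kcal/mol (so far does the span reach from its median); no error of a continuum model is in that margin, only the spread of the shift; with 0.5 kcal/mol of margin on 0.7 kcal/mol, eight cases of ten share the sign of the shift, while its size runs from +0.3 kcal/mol to +1.2 kcal/mol. This step's barrier by the rule is 16.8 kcal/mol plus 0.7 kcal/mol, which is 17.5 kcal/mol; in the conductor-like model of toluene the calculation finds 17.8 kcal/mol, a distance of 0.3 kcal/mol, inside the margin; had nothing been added, 1.0 kcal/mol would lie between the two.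

How often such an estimate holds was counted on some computed cases of the class; for further cases it may hold less often.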